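The forecaster thought of one ring nitrogen and one carbon bearing chlorine on seeing the two structures. The step as drawn is `CC(=O)c1cc[n:5]cc1.C[CH2:4][Cl:2]>>CC(=O)c1cc[n+:5]([CH2:4]C)cc1.[Cl-:2]`. The step drawn here, read from left to right, is a Menshutkin-type alkylation of an azine at nitrogen by an alkyl halide. Partner A is `CC(=O)c1cc[n:5]cc1`, which bears N5, and partner B is `C[CH2:4][Cl:2]`, which bears Cl2 and C4. Before any number, the drawing alone tells which atoms are at stake. In partner A the acetyl group stands para to N5. In partner B the chlorine Cl2 is bonded to C4, and C4 carries one methyl group. Across the arrow N5-C4 forms and C4-Cl2 breaks. Two neutral molecules go in, and a cation with its positive formal charge on N5 comes out beside a chloride anion. The acetyl group and the methyl group keep all their own bonds.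

The forecaster reasoned that N5 should attack C4 from the side opposite Cl2. It thought that the acetyl group would draw electron density out of the ring by conjugation. That loss should leave the nitrogen lone pair less available and add to the barrier. The forecaster expected the methyl group on C4 to add to the barrier as well. It reasoned that this group would destabilize the inverted geometry at C4. The forecaster judged chloride to be a moderate leaving group. It argued that bringing two molecules together at standard concentration should carry an entropic cost on top of these items. The forecaster inferred one value for the barrier in free energy from all of them. The forecaster pictured N5-C4 stretched beyond its product length and C4-Cl2 stretched beyond its reactant length. It reasoned that the two bonds would stand about equally far from their end states. The forecaster concluded that the transition state would be central despite the less available lone pair.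

The calculation takes these questions one at a time, beginning with the path itself. The path runs in one stage. The two ends of that path give the scale for the changing bonds. Partner B enters with a C4-Cl2 distance of 1.84 Å at the reactant end of the path, and the cation leaves with an N5-C4 distance of 1.49 Å at the product end of the path. Between these ends lies the saddle point, where the optimised structure has an N5-C4 distance of 2.22 Å at the transition state. The forecast of 2.05 Å for N5-C4 came out 0.17 Å too short. The bond to chlorine comes to a C4-Cl2 distance of 2.37 Å. The forecast of 2.40 Å for C4-Cl2 came out 0.03 Å too long, which counts as a hit. The three reacting atoms make an angle N5-C4-Cl2 of 162° at the transition state.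

The next question is how far each bond has travelled. By bond order is meant the Wiberg bond order in the IAO basis, by charge the IAO charge, at B3LYP-D3(BJ)/ma-def2-SVP (with p functions on hydrogen). The saddle point carries an N5-C4 bond order of 0.30 at the transition state and a C4-Cl2 bond order of 0.45. Measured against the ends of the path, N5-C4 has covered 32% of the way to its product bond order, and C4-Cl2 has covered 53% of the way to its product bond order. The two forming and breaking bonds have made 42% of their change in bond order on average. The blind forecast that the transition state would be central holds: the saddle point is central.

The frontier orbitals of the separate partners come next. Partner A has the HOMO of partner A at -7.5 eV at B3LYP-D3(BJ)/ma-def2-SVP (with p functions on hydrogen) and the LUMO of partner A at -2.5 eV at B3LYP-D3(BJ)/ma-def2-SVP (with p functions on hydrogen). Partner B has the HOMO of partner B at -8.3 eV at B3LYP-D3(BJ)/ma-def2-SVP (with p functions on hydrogen) and the LUMO of partner B at 0.1 eV at B3LYP-D3(BJ)/ma-def2-SVP (with p functions on hydrogen). Pairing these orbitals across the two partners, the gap from the HOMO of partner A to the LUMO of partner B at B3LYP-D3(BJ)/ma-def2-SVP (with p functions on hydrogen), 7.6 eV, is larger than the gap from the HOMO of partner B to the LUMO of partner A at B3LYP-D3(BJ)/ma-def2-SVP (with p functions on hydrogen), 5.8 eV.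

Energies remain. What follows is free energy (low modes after Grimme, 1 M) at ωB97M-V/def2-TZVP on geometries from B3LYP-D3(BJ)/ma-def2-SVP (with p functions on hydrogen) in a conductor-like polarizable continuum model of acetonitrile wherever nothing else is named, with each barrier counted from the separated molecules; the geometries were optimised in that medium too. The first energy to ask about is the price of deforming each partner into its shape at the saddle point. The electronic distortion energy of partner B at B3LYP-D3(BJ)/ma-def2-SVP (with p functions on hydrogen) in a conductor-like polarizable continuum model of acetonitrile, 21.8 kcal/mol, is larger than that of partner A, 0.2 kcal/mol. Against that price stands an electronic interaction energy of -8.4 kcal/mol between the two distorted partners at the transition state at B3LYP-D3(BJ)/ma-def2-SVP (with p functions on hydrogen) in a conductor-like polarizable continuum model of acetonitrile. The two sides of the step, taken as finished molecules, differ by a reaction energy of -2.5 kcal/mol in free energy (low modes after Grimme, 1 M) between the separate, relaxed molecules of the two sides at ωB97M-V/def2-TZVP//B3LYP-D3(BJ)/ma-def2-SVP (with p functions on hydrogen) in a conductor-like polarizable continuum model of acetonitrile.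

The surrounding medium has its own entry in the barrier. Going from the gas phase to a conductor-like polarizable continuum model of acetonitrile at B3LYP-D3(BJ)/ma-def2-SVP (with p functions on hydrogen), both on the geometries optimised in a conductor-like polarizable continuum model of acetonitrile, in electronic energy, lowers the barrier, counted from the separated molecules, by 9.5 kcal/mol. The same comparison can be made with two further media. Going from the gas phase to a conductor-like polarizable continuum model of dichloromethane at B3LYP-D3(BJ)/ma-def2-SVP (with p functions on hydrogen), both on the geometries optimised in a conductor-like polarizable continuum model of acetonitrile, in electronic energy, lowers the barrier, counted from the separated molecules, by 8.4 kcal/mol. The second of them is the most polar on the list of media here, and its entry stands beside the others. Going from the gas phase to a conductor-like polarizable continuum model of water at B3LYP-D3(BJ)/ma-def2-SVP (with p functions on hydrogen), both on the geometries optimised in a conductor-like polarizable continuum model of acetonitrile, in electronic energy, lowers the barrier, counted from the separated molecules, by 9.7 kcal/mol.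

The height of the climb itself is the final question. In electronic energy the calculation arrives at a barrier in electronic energy above the separated molecules at B3LYP-D3(BJ)/ma-def2-SVP (with p functions on hydrogen) in a conductor-like polarizable continuum model of acetonitrile that comes to 13.7 kcal/mol. The climb in free energy can then be followed across the functionals on one set of structures. The barrier in free energy (low modes after Grimme, 1 M) above the separated molecules in a conductor-like polarizable continuum model of acetonitrile, always with the saddle point and the minima on both sides as optimised at B3LYP-D3(BJ)/ma-def2-SVP (with p functions on hydrogen), comes to 23.2 kcal/mol at B3LYP-D3(BJ)/ma-def2-SVP (with p functions on hydrogen), 25.9 kcal/mol at B3LYP-D3(BJ)/def2-TZVP, 31.9 kcal/mol at M06-2X/def2-TZVP, 31.0 kcal/mol at ωB97X-D/def2-TZVP and 30.7 kcal/mol at ωB97M-V/def2-TZVP. The blind forecast of 29.5 kcal/mol for the barrier in free energy (low modes after Grimme, 1 M) above the separated molecules at ωB97M-V/def2-TZVP//B3LYP-D3(BJ)/ma-def2-SVP (with p functions on hydrogen) in a conductor-like polarizable continuum model of acetonitrile came out 1.2 kcal/mol too low, which counts as a hit.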